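Which bonds change between the labelled atoms in the step `O=[S:5]1(=O)[CH2:9][C:4](C(F)(F)F)=[CH:6][C@H:7]1c1ccccc1>>O=[S:5]=O.FC(F)(F)[C:4](=[CH2:9])/[CH:6]=[CH:7]/c1ccccc1`, and where does this step stand in its class?

In the reactant `O=[S:5]1(=O)[CH2:9][C:4](C(F)(F)F)=[CH:6][C@H:7]1c1ccccc1`, the phenyl ring and one hydrogen sit on C7 and two hydrogens sit on C9, while S5, bonded to both of these carbons, carries two doubly bonded oxygens. The trifluoromethyl group sits on C4, next to C9, and C6, next to C7, bears one hydrogen.

The step drawn here, read from left to right, is a cheletropic loss of sulfur dioxide from a 3-sulfolene to a diene.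

The reactant is a five-membered ring of S5, C9, C4, C6 and C7, with C4-C6 drawn as its one carbon-carbon double bond. Two molecules stand on the product side. One is sulfur dioxide `O=[S:5]=O`, in which S5 has no carbon partner. The other is the open-chain diene `FC(F)(F)[C:4](=[CH2:9])/[CH:6]=[CH:7]/c1ccccc1`, with C9 as the methylene end of the chain and C7, bearing the phenyl ring, at the other end. C9-S5 breaks and C7-S5 breaks. No pair of atoms that is unbonded in the reactant is bonded in the products. C9-C4 rises to a double bond. C6-C7 rises to a double bond. C4-C6 drops to a single bond. C7 is a stereocentre as drawn in the reactant and a doubly bonded carbon in the diene, where C4 and the phenyl ring are drawn trans across C6-C7.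

One set of geometries, optimised at B3LYP-D3(BJ)/def2-SVP, serves both levels; the energies are electronic, in the gas phase; each reaction energy is taken between the separate, relaxed molecules of the two sides.

From B3LYP-D3(BJ)/def2-SVP to ωB97M-V/def2-TZVP this step's reaction energy goes from 4.7 kcal/mol to 14.4 kcal/mol, a shift of +9.7 kcal/mol.

In this class, with 493 steps counted, shifts run from +7.6 kcal/mol to +10.1 kcal/mol in eight cases of ten, with a median of +8.8 kcal/mol; among those counted, this step lies inside that span.

On a further step of the class, its reaction energy at B3LYP-D3(BJ)/def2-SVP plus 8.8 kcal/mol stands for the one at ωB97M-V/def2-TZVP, allowing 1.3 kcal/mol, as far as that span reaches from the median; it is the shift's spread that the margin measures: how near either level comes to the true value is another matter.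

For this step the rule yields 4.7 kcal/mol plus 8.8 kcal/mol, that is 13.5 kcal/mol, against 14.4 kcal/mol at ωB97M-V/def2-TZVP, 0.9 kcal/mol away, inside the margin.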